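The same atoms and the same bonds stand on both sides of this step. I read them off the drawing.

`c12[CH2:2][N:5]([C:3]([c:1]3ccc(cn3)C(Nc3ccccn3)=O)=[O:6])[CH2:4]Cc2cccc1`

The moving part is C3-N5. C3 is the carbonyl carbon, bonded to O6, to N5 and to C1. C1 belongs to a pyridine ring and sits beside the ring nitrogen. Across that pyridine ring, a second amide links it to another pyridine ring. N5 closes a six-membered ring fused to a benzene ring. C2 is the methylene bonded directly to the benzene ring. C4 reaches the benzene ring through one further methylene. The step is a rotation about the bond from carbon to nitrogen of a tertiary amide. I keep my eye on O6 and on the two methylenes bonded to N5. The origin of structures and energies is a neural network potential named OrbMol v2. I take the blind forecast first.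

The forecaster had the drawing, the kind of step and a note on the starting form, and no number. It reasoned that the two rotamers differed only slightly, that start and end ought to lie close, and that the barrier came mainly from the lost overlap between the nitrogen lone pair and the carbonyl. It took a simple dialkyl amide as its baseline and weighed the pyridine ring in two opposing ways: at the saddle the crowding eased and the ring could turn toward the carbonyl plane and conjugate with it, which lowered the barrier, while its electron-poor character demanded more donation from N5 in the ground state, which raised it. It allowed that the ring nitrogen next to C1 might repel the pyramidalised N5 at one saddle, but judged that the rotation could take the better path. The six-membered ring made N5 easy to pyramidalise, and the forecaster settled at the bottom of the range it had given the simple amide. At the saddle it pictured a pyramidal N5, a C3-N5 stretched to essentially a single bond, and a shortened carbonyl.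

Now I turn to the calculation. OrbMol v2 was built to copy ωB97M-V/def2-TZVPD. I fix the two ends first. The side of O6 is held by C4 in the starting form and by C2 in the final form. Gas-phase electronic energy is meant, measured from the starting minimum. The end lies at 0.8 kcal/mol against the start, which counts as level. The path between them crosses a saddle point 19.1 kcal/mol above the start. The path began from a single initial conformer. I follow the turn itself through its torsions. The torsion angle O6-C3-N5-C4 goes from about 0° in the starting form to 62° at the top of the barrier and to about 165° in the final form. The torsion angle O6-C3-N5-C2 goes from about -160° in the starting form to -67° at the top of the barrier and to about 0° in the final form. At the top of the barrier both groups on N5 lean toward O6, one on each face of the carbonyl plane. Then I go through the geometry around the moving bond. The angle sum at N5 is 358° in the starting form, about 340° at the top of the barrier and 359° in the final form. C3-N5 goes from 1.35 Å through 1.42 Å at the top of the barrier to 1.35 Å. At the top of the barrier C3-O6 is 1.21 Å; it is 1.22 Å in the starting form and 1.22 Å in the final form. C3-C1 stays at 1.51 Å throughout. The group joined through C1-C3 turns as well. I note the reach of this path. Only one of the two paths over the top was followed. Now I hold the forecast against these numbers. On the barrier the forecaster gave 15.0 kcal/mol, which is 4.1 kcal/mol too low. The guess of 1.45 Å for the axis at the transition state came out 0.03 Å too long.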